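Two substituents stand at or beside the reacting atoms of `CO[c:6]1[cH:3][cH:4]o[cH:9]1.COC(=O)[CH:1]=[CH2:2]>>COC(=O)[C@H:1]1[C@@H:4]2O[C@@H:9]([C:6](OC)=[CH:3]2)[CH2:2]1`: a methoxy group on C6 of the furan, next to the reacting carbon C9, and a methyl ester group directly on the reacting carbon C1 of the alkene. The step drawn here, read from left to right, is a Diels-Alder reaction.

The diene is `CO[c:6]1[cH:3][cH:4]o[cH:9]1`, a five-membered ring made up of C4, C3, C6, C9 and one oxygen atom. That oxygen atom links C4 and C9, the two end carbons of the diene. Each of C4, C3 and C9 carries one hydrogen, and C6 carries the methoxy group. As drawn, the double bonds of the ring are C4-C3 and C6-C9, and C3-C6 is the single bond between them. The dienophile is `COC(=O)[CH:1]=[CH2:2]`, methyl acrylate. Its C1 carries one hydrogen and the ester group, and its C2 is a methylene end.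

Two bonds form. The bond C4-C1 forms between the ring carbon C4 and the ester-bearing carbon, and the bond C9-C2 forms between the ring carbon C9 and the methylene end. C3-C6 rises to a double bond. C4-C3 drops to a single bond. C6-C9 drops to a single bond. C1-C2 drops to a single bond.

The product holds a new six-membered carbocycle through C1, C2, C9, C6, C3 and C4, bridged across C4 and C9 by the oxygen atom of the furan. The methoxy group now stands on the new double bond, at C6, and C4 and C9 are saturated bridgehead carbons, each bearing one hydrogen. The saddle point of this step is endo, with the ester's carbonyl group s-cis to the C1-C2 double bond, and its reacting atoms form a ring of six atoms.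

On geometries from B3LYP-D3(BJ)/def2-SVP throughout: electronic energies in the gas phase, with barriers from the separated molecules. This step's barrier reads 15.1 kcal/mol at B3LYP/def2-SVP and 5.9 kcal/mol at B3LYP-D3(BJ)/def2-SVP, a move by -9.2 kcal/mol. Its class, 3,831 steps computed alike, has a median of -10.5 kcal/mol for that change, with eight of ten from -12.3 kcal/mol to -9.0 kcal/mol: this step lies inside that span. The barrier at B3LYP/def2-SVP with the class's median added came within 1.8 kcal/mol of the barrier at B3LYP-D3(BJ)/def2-SVP in eight of ten or more of these steps: allow for as much on a next step of the class. Tried on this step: 4.6 kcal/mol expected, 5.9 kcal/mol found at B3LYP-D3(BJ)/def2-SVP: off by 1.3 kcal/mol, inside the allowance.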